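To see which bonds have to be made and broken, start from the drawing: `FC(F)[C:1]#[N+:3][S-:9].C/[CH:6]=[N:4]/C>>C[C@H:6]1[C:1](C(F)F)=[N:3][S:9][N:4]1C`. The step drawn here, read from left to right, is a 1,3-dipolar cycloaddition of a nitrile sulfide to an imine. This way round is one of two ways in which these two partners could add; calculation alone does not settle which way such partners take in an experiment. C1-C6 and S9-N4 are the two bonds to make, and each joins one partner to the other. No atom leaves either partner. C1-N3 drops from the triple bond of the nitrile sulfide to a double bond, and C6-N4 drops to a single bond. On the left, the nitrile sulfide is a chain of C1, N3 and S9, with a formal plus charge on N3 and a formal minus charge on S9, and C1 carries the difluoromethyl group. The imine has C6 doubly bonded to N4, with a methyl group and a hydrogen on C6 and a methyl group on N4. On the right stands one neutral molecule, a five-membered ring of C6, C1, N3, S9 and N4, made up of one sulfur, two nitrogens and two carbons. S9 links N3 to N4. C6 is now a stereocentre, with its methyl group, its hydrogen, C1 and N4 around it, and the drawing shows one hand of it. The two levels differ in how the energy is computed, not in the structures: the geometries are those of B3LYP-D3(BJ)/def2-SVP; by reaction energy is meant the difference between the separate, relaxed molecules of the two sides; electronic energies in the gas phase are used throughout. The reaction energy of this step is -36.5 kcal/mol at B3LYP-D3(BJ)/def2-SVP, -34.2 kcal/mol at B3LYP-D3(BJ)/def2-TZVP, a shift of +2.3 kcal/mol. In this class, with 69 steps counted, the median shift is +5.1 kcal/mol and eight of ten fall between +3.6 kcal/mol and +6.6 kcal/mol; this step, not one of those counted, lies under that span. For a further step of this class, the class's rule gives that step's reaction energy at B3LYP-D3(BJ)/def2-TZVP as the one at B3LYP-D3(BJ)/def2-SVP plus 5.1 kcal/mol, with a margin of 1.5 kcal/mol (how far that span reaches from its median); the margin is on the shift between the two levels alone, not on how accurate either level is. Applied to this step, the rule turns -36.5 kcal/mol into -31.4 kcal/mol (plus 5.1 kcal/mol), where B3LYP-D3(BJ)/def2-TZVP gives -34.2 kcal/mol; the difference, 2.8 kcal/mol, is outside the margin. This step's reaction energy is better taken from ωB97M-V/def2-TZVP, which on the same geometries gives -46.2 kcal/mol.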